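`CC(=O)O[CH:6]=[CH2:7].Fc1c(F)c(F)c([C:3](=[O:9])[O:8][OH:1])c(F)c1F`

Three bonds have to form in this step, C7-O1, C6-O1 and H1-O9, and two have to break, O1-H1 and O1-O8, as you can read from the reaction as drawn: `CC(=O)O[CH:6]=[CH2:7].Fc1c(F)c(F)c([C:3](=[O:9])[O:8][OH:1])c(F)c1F>>CC(=O)O[C@@H:6]1[CH2:7][O:1]1.Fc1c(F)c(F)c([C:3]([OH:9])=[O:8])c(F)c1F`. The step drawn here, read from left to right, is an epoxidation of an alkene by a peracid (the Prilezhaev reaction).

Read the left-hand side with me. In `[CH2:7]=[CH:6]OC(C)=O` the atoms C6 and C7 are the two carbons of the double bond, and C6 carries the oxygen of the ester group. In `[O:9]=[C:3]([O:8][OH:1])c1c(F)c(F)c(F)c(F)c1F` you find O1 at the end of the peroxy chain: it holds H1 and is joined to O8. O8 in turn is joined to C3, the carbonyl carbon, which carries O9 as its double-bonded oxygen and also a ring with five fluorine atoms.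

Now the right-hand side. O1 is bonded to both C6 and C7, and the former H1 is bonded to O9. The new ring in `CC(=O)O[C@@H:6]1[CH2:7][O:1]1` has three members. C7-C6 drops to a single bond. On the acid side, O8-C3 gains double-bond character and C3-O9 drops to a single bond, and that gives you `O=C(O)c1c(F)c(F)c(F)c(F)c1F`.

So much you can see from the drawing. What stays open is how the path gets there, and for that you need two definitions. The level here is B3LYP-D3(BJ)/def2-SVP in the gas phase and the kind of energy electronic energy, save where another is named; a barrier is measured from the complex of the two partners. By bond order is meant the Wiberg bond order in the IAO basis, by charge the IAO charge.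

Watch O1 and H1 now: at 1% of the stretch of the path in which the bonds change the electronic energy at B3LYP-D3(BJ)/def2-SVP in the gas phase is 11.7 kcal/mol above the complex of the two partners, with C7-O1 at 2.41 Å (bond order 0.07), C6-O1 at 2.47 Å (0.05), H1-O9 at 1.77 Å (0.09), O1-H1 at 0.99 Å (0.76), O1-O8 at 1.52 Å (0.88).

Where does the transition state lie? 29% of the stretch of the path in which the bonds change lies before the transition state. The climb to that saddle point comes out as a barrier of 19.0 kcal/mol in electronic energy above the complex of the two partners at B3LYP-D3(BJ)/def2-SVP in the gas phase. Beside it stands a barrier of 27.3 kcal/mol in electronic energy above the complex of the two partners at ωB97M-V/def2-TZVP//B3LYP-D3(BJ)/def2-SVP in the gas phase. How far have the forming and breaking bonds come there? The several forming and breaking bonds have made 23% of their change in bond order at the transition state, on average: by that measure (under 40% early, over 60% late) it is early; where it lies on the way, in per cent of the stretch, is another measure.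

Which of the two new carbon-oxygen bonds comes first, C7-O1 or C6-O1? Along the path C6-O1 lags behind C7-O1. And do O1-O8 and C6-O1 change together, or one after the other? Along the path O1-O8 changes before C6-O1. What about H1, which has to pass from O1 to O9? Along the path O1-H1 and H1-O9 change together, and along the path H1-O9 lags behind O1-O8. Set the same hydrogen against the first carbon-oxygen bond you met: along the path H1-O9 lags behind C7-O1. The path runs in one stage.

Now look at O1-O8 and H1 again: at 75% of the stretch of the path in which the bonds change the electronic energy at B3LYP-D3(BJ)/def2-SVP in the gas phase is 5.7 kcal/mol below the complex of the two partners, with C7-O1 at 1.48 Å (bond order 0.88), C6-O1 at 1.81 Å (0.56), H1-O9 at 1.57 Å (0.25), O1-H1 at 1.09 Å (0.59), O1-O8 at 2.29 Å (0.04). At 75% of that stretch the path is not yet at its end: the energy there lies 46.3 kcal/mol above the minimum at the product end of the path. For the whole path the calculation gives a -52.0 kcal/mol reaction energy in electronic energy between the minima at the two ends of the path at B3LYP-D3(BJ)/def2-SVP in the gas phase.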